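Look first at what is drawn, class. In `C/[N:9]=[C:6](/[O:4][c:2]1ccc([N+](=O)[O-])cc1)C(F)(F)F` you see C6 carrying a trifluoromethyl group and a double bond to N9, and N9 carrying a methyl group. O4 links C6 to the ring carbon C2. Now read across the arrow: C2-N9 forms, C2-O4 breaks, O4-C6 rises to a double bond and C6-N9 drops to a single bond. The aryl ring has moved from O4 to N9.

Next, put `C/[N:9]=[C:6](/[O:4][c:2]1ccc(C(=O)OC)cc1)C(F)(F)F` beside it. What has been changed? One group, on the ring carbon opposite C2: a nitro group in the nitro member, a methoxycarbonyl group in the other. It sits on no reacting atom and next to none; it stands further off, across the ring.

So what should that distant group do? The forecaster pictured negative charge on the ring at the transition state. It reasoned that the group opposite C2 would hold that charge. It argued that the nitro group would be the stronger acceptor, so the nitro member should have the lower barrier. The forecaster guessed a size for the gap as well.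

Barriers are counted from the reactant at its lowest located minimum; unless something else is named they are given in electronic energy, in the gas phase, at ωB97M-V/def2-TZVP//B3LYP-D3(BJ)/def2-SVP. On the order of the two members: the blind forecast that the nitro member would have the lower barrier holds: the barrier in electronic energy above the reactant at its lowest located minimum at ωB97M-V/def2-TZVP//B3LYP-D3(BJ)/def2-SVP in the gas phase for the methoxycarbonyl member, 41.1 kcal/mol, is higher than that for the nitro member, 39.7 kcal/mol. The blind forecast of 3.0 kcal/mol for the gap by which the nitro member would lie below the other, both barriers taken in electronic energy above the reactant at its lowest located minimum at ωB97M-V/def2-TZVP//B3LYP-D3(BJ)/def2-SVP in the gas phase, came out 1.6 kcal/mol too large, which counts as a hit. What does the change do to the barrier, then? The barrier in electronic energy above the reactant at its lowest located minimum at ωB97M-V/def2-TZVP//B3LYP-D3(BJ)/def2-SVP in the gas phase of the methoxycarbonyl member lies 1.4 kcal/mol above that of the nitro member.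

Now go to the two transition states and take the new bond. How long is C2-N9 in each? C2-N9 at the transition state of the nitro member, 1.82 Å, is shorter than that bond at the transition state of the methoxycarbonyl member, 1.86 Å. And the bond that breaks, C2-O4? C2-O4 at the transition state of the nitro member, 1.69 Å, is shorter than that bond at the transition state of the methoxycarbonyl member, 1.74 Å.

A note before you go on: the bond orders are of Wiberg's kind, in the IAO basis, at B3LYP-D3(BJ)/def2-SVP. How far has each bond come? The two members are about the same in the share of its change in bond order that C2-N9 has made and the share of its change in bond order that C2-O4 has made, all at the transition state. Where does each saddle point stand on the path? The transition state is central in both members.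

Where does the step end? The reaction energy in electronic energy between the separate, relaxed molecules of the two sides at ωB97M-V/def2-TZVP//B3LYP-D3(BJ)/def2-SVP in the gas phase for the nitro member, -19.8 kcal/mol, and that for the methoxycarbonyl member, -20.7 kcal/mol, are about the same. A second pair of barriers closes the case: the barrier in electronic energy above the reactant at its lowest located minimum at B3LYP-D3(BJ)/def2-SVP in the gas phase for the nitro member, 40.5 kcal/mol, is lower than that for the methoxycarbonyl member, 41.9 kcal/mol.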